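`N#Cc1cccc([N:2]=[N+:3]=[N-:5])c1.CC(=O)[C:8]#[CH:7]`

The acetyl group sits on C8 of the triple bond, a lone hydrogen sits on C7, and the cyanophenyl ring sits on N2 of the azide, with N3 between N2 and N5: `N#Cc1cccc([N:2]=[N+:3]=[N-:5])c1.CC(=O)[C:8]#[CH:7]>>CC(=O)[c:8]1[n:2](-c2cccc(C#N)c2)[n:3][n:5][cH:7]1`. N2-C8 and N5-C7 form. The product holds a ring of five atoms, with the acetyl group and the cyanophenyl ring on neighbouring atoms. The step drawn here, read from left to right, is a 1,3-dipolar cycloaddition of an azide to an alkyne.

How high should the climb be? The forecaster reasoned that the acetyl group would polarize the triple bond and activate the alkyne. It reasoned that the cyano group would pull electron density from the azide. The forecaster judged the resulting mismatch between the partners to be slight. The forecaster expected the acetyl group next to the aryl nitrogen to add to the barrier.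

How much energy should the step release? The forecaster reasoned that two pi bonds would be traded for two new sigma bonds. It expected a further gain from the azide losing its charge separation. The forecaster expected the acetyl group beside the aryl ring to trim that gain slightly.

What, then, is the height of the climb? Here the level is ωB97M-V/def2-TZVP//B3LYP-D3(BJ)/def2-SVP in the gas phase, energies are told in electronic energy and a barrier is measured from the separated molecules, save where something else is named. The calculation finds a 17.0 kcal/mol barrier above the separated molecules, in electronic energy at ωB97M-V/def2-TZVP//B3LYP-D3(BJ)/def2-SVP in the gas phase. The blind forecast of 22.0 kcal/mol for the barrier in electronic energy above the separated molecules at ωB97M-V/def2-TZVP//B3LYP-D3(BJ)/def2-SVP in the gas phase turned out 5.0 kcal/mol too high.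

What number belongs to each kind of energy? The bare electronic energy is the first of several kinds. The next kind brings a 17.8 kcal/mol barrier above the separated molecules, in electronic energy with zero-point energy at ωB97M-V/def2-TZVP//B3LYP-D3(BJ)/def2-SVP in the gas phase. After it comes a 17.4 kcal/mol barrier above the separated molecules, in enthalpy at ωB97M-V/def2-TZVP//B3LYP-D3(BJ)/def2-SVP in the gas phase. The free energy of activation is the Gibbs free energy of the saddle point minus that of the starting state, at a given temperature and standard state. On that scale the step has a 29.9 kcal/mol barrier above the separated molecules, in free energy (harmonic, 1 atm) at ωB97M-V/def2-TZVP//B3LYP-D3(BJ)/def2-SVP in the gas phase. The treatment of the low modes brings a 31.2 kcal/mol barrier above the separated molecules, in free energy (low modes after Grimme, 1 atm) at ωB97M-V/def2-TZVP//B3LYP-D3(BJ)/def2-SVP in the gas phase. A change of standard state brings a 28.0 kcal/mol barrier above the separated molecules, in free energy (harmonic, 1 M) at ωB97M-V/def2-TZVP//B3LYP-D3(BJ)/def2-SVP in the gas phase and a 29.3 kcal/mol barrier above the separated molecules, in free energy (low modes after Grimme, 1 M) at ωB97M-V/def2-TZVP//B3LYP-D3(BJ)/def2-SVP in the gas phase.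

Where does the count begin? Each of these starts from the separated molecules. The complex of the two partners is a second starting point. From there the step has a 23.2 kcal/mol barrier above the complex of the two partners, in electronic energy at ωB97M-V/def2-TZVP//B3LYP-D3(BJ)/def2-SVP in the gas phase. The same zero carries a 24.4 kcal/mol barrier above the complex of the two partners, in free energy (harmonic, 1 atm) at ωB97M-V/def2-TZVP//B3LYP-D3(BJ)/def2-SVP in the gas phase and a 24.1 kcal/mol barrier above the complex of the two partners, in free energy (low modes after Grimme, 1 atm) at ωB97M-V/def2-TZVP//B3LYP-D3(BJ)/def2-SVP in the gas phase.

Where does the step lead? The step has a -66.5 kcal/mol reaction energy between the minima at the two ends of the path, in electronic energy at ωB97M-V/def2-TZVP//B3LYP-D3(BJ)/def2-SVP in the gas phase. The path also has a -64.6 kcal/mol reaction energy between the minima at the two ends of the path, in electronic energy at B3LYP-D3(BJ)/def2-SVP in the gas phase. The molecules show a -72.8 kcal/mol reaction energy between the separate, relaxed molecules of the two sides, in electronic energy at ωB97M-V/def2-TZVP//B3LYP-D3(BJ)/def2-SVP in the gas phase. The blind forecast of -55.0 kcal/mol for the reaction energy in electronic energy between the separate, relaxed molecules of the two sides at ωB97M-V/def2-TZVP//B3LYP-D3(BJ)/def2-SVP in the gas phase turned out 17.8 kcal/mol too high.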